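Take the step as drawn, `Cc1cc(C2CCC2)c[n:6][c:5]1[N:7]=[N+:3]=[N-:9]>>Cc1cc(C2CCC2)c[n:6]2[c:5]1[n:7][n:3][n:9]2`, and read off what sits next to the reacting atoms. The azide chain hangs on C5 through N7, and N3 and N9 run on from there. C5 belongs to a six-membered ring. On one side of C5 stands the ring nitrogen N6, and on the other a carbon that bears a methyl group. A cyclobutyl ring sits on the carbon across the ring from C5. Which bond has to form? N6-N9 forms, so N6, C5, N7, N3 and N9 close a five-membered ring fused to the six-membered one.

As drawn, from left to right, this step is an azide-tetrazole ring closure.

What should you expect from the structures alone? The forecaster reasoned that the lone pair on N6 would attack N9. The forecaster mistakenly assumed that the lowest azide form would point away from N6 and hence that reaching N6 would cost rotation energy; such an azide in fact prefers to point toward the ring nitrogen. The forecaster reasoned that the methyl group would push the azide toward N6. The forecaster judged that the cyclobutyl group would be a weak donor and that N6 would attack more easily for it. The forecaster concluded that the closure would need a moderate climb from the lowest azide form and that the fused product would lie below the azide.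

So how high is the barrier? The setting, unless another is named: electronic energy, ωB97M-V/def2-TZVP//B3LYP-D3(BJ)/def2-SVP, the gas phase, with a barrier measured from the reactant at its lowest located minimum. The calculation gives a barrier that comes to 20.0 kcal/mol in electronic energy above the reactant at its lowest located minimum at ωB97M-V/def2-TZVP//B3LYP-D3(BJ)/def2-SVP in the gas phase. The blind forecast of 23.0 kcal/mol for the barrier in electronic energy above the reactant at its lowest located minimum at ωB97M-V/def2-TZVP//B3LYP-D3(BJ)/def2-SVP in the gas phase was 3.0 kcal/mol too high.

From where else can you count? Start at the minimum that the path itself reaches on the reactant side, and you get a barrier that comes to 19.5 kcal/mol in electronic energy above the minimum at the reactant end of the path at ωB97M-V/def2-TZVP//B3LYP-D3(BJ)/def2-SVP in the gas phase.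

And if you keep the geometries and change the method? On the geometries optimised at B3LYP-D3(BJ)/def2-SVP, the saddle point's and those of the minima on both sides, the barrier in electronic energy above the reactant at its lowest located minimum in the gas phase comes to 20.3 kcal/mol at B3LYP-D3(BJ)/def2-SVP, 17.6 kcal/mol at B3LYP-D3(BJ)/6-31G(d), 19.8 kcal/mol at PBE0-D3(BJ)/def2-TZVP and 20.0 kcal/mol at ωB97M-V/def2-TZVP. Now compare two of these with the level that made the geometries. From B3LYP-D3(BJ)/def2-SVP to B3LYP-D3(BJ)/6-31G(d)//B3LYP-D3(BJ)/def2-SVP the barrier, counted from the reactant at its lowest located minimum, falls by 2.7 kcal/mol; both barriers are in electronic energy in the gas phase. From B3LYP-D3(BJ)/def2-SVP to PBE0-D3(BJ)/def2-TZVP//B3LYP-D3(BJ)/def2-SVP the barrier, counted from the reactant at its lowest located minimum, moves by 0.5 kcal/mol: the two values count as about the same; both barriers are in electronic energy in the gas phase.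

Where does the step lead? The closure brings a reaction energy that comes to -6.9 kcal/mol in electronic energy between the minima at the two ends of the path at ωB97M-V/def2-TZVP//B3LYP-D3(BJ)/def2-SVP in the gas phase. You also meet a reaction energy that comes to -0.6 kcal/mol in electronic energy between the minima at the two ends of the path at B3LYP-D3(BJ)/def2-SVP in the gas phase. The step has a reaction energy that comes to -6.5 kcal/mol in electronic energy between the reactant and the product, each at its lowest located minimum at ωB97M-V/def2-TZVP//B3LYP-D3(BJ)/def2-SVP in the gas phase. The blind forecast of -5.0 kcal/mol for the reaction energy in electronic energy between the reactant and the product, each at its lowest located minimum at ωB97M-V/def2-TZVP//B3LYP-D3(BJ)/def2-SVP in the gas phase was 1.5 kcal/mol too high, which counts as a hit.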